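Read from `CC(=O)[C:5]#[N+:6][N-:4]C.C[C:3]#[C:2]Br>>CC(=O)[c:5]1[n:6][n:4](C)[c:3](C)[c:2]1Br`, two bonds have to be made, C5-C2 and N4-C3, and none has to be broken outright. The other bonds concerned remain connections between the same atoms: C5-N6 and C2-C3 are each drawn as triple bonds among the reactants and as bonds of a ring in the product, and N6-N4 links the same two nitrogens on each side of the arrow. As drawn, from left to right, this step is a 1,3-dipolar cycloaddition of a nitrile imine to an alkyne.

One reactant, `CC(=O)[C:5]#[N+:6][N-:4]C`, is the nitrile imine. Its reacting atoms form a chain that runs C5, N6, N4. C5 is a carbon joined by a triple bond to N6, N6 carries a formal positive charge, and N4 carries a formal negative charge, which leaves the molecule neutral overall. The two ends of this chain, C5 and N4, are the atoms that take new bonds, and N6 stands between them. C5 bears an acetyl group, whose carbonyl carbon is bonded directly to C5. N4 bears a methyl group, and N6 bears no substituent.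

The other reactant, `C[C:3]#[C:2]Br`, is the alkyne, and it is uncharged as drawn. Its reacting atoms are the triple-bonded pair C3 and C2. C3 bears a methyl group and C2 bears a bromine atom, and neither of these carbons bears a hydrogen.

Each new bond therefore joins two atoms that already carry a substituent. C5-C2 links the carbon with the acetyl group to the carbon with the bromine atom, and N4-C3 links the nitrogen with its methyl group to the carbon with its methyl group. At the saddle point the reacting atoms C5, N6, N4, C3 and C2 form a ring of five atoms.

The product, `CC(=O)[c:5]1[n:6][n:4](C)[c:3](C)[c:2]1Br`, is a pyrazole, with a five-membered ring. Around that ring the atoms run C5, N6, N4, C3, C2 and back to C5. Every substituent stands where it stood in the reactants: the acetyl group on C5, the methyl groups on N4 and C3, and the bromine atom on C2. N6 is the ring nitrogen with no substituent, and the product carries no formal charges as drawn.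

How far a bond has come means the share that it has made of its change in Wiberg bond order between the path's two ends; energies are electronic, at B3LYP-D3(BJ)/def2-SVP, in the gas phase, counted from the complex of the two partners. 17.5 kcal/mol up to the saddle point, -104.8 kcal/mol from end to end of the path. The saddle point in numbers: C5-C2 2.33 Å (bond order 0.22) and N4-C3 2.50 Å (bond order 0.15). There the two forming bonds have come 15% of their way on the mean; in its class, 149 steps computed alike, the median is 15% and eight of ten lie between 13% and 17%: this step lies inside that span. Up to a reaction energy of -107.9 kcal/mol, their median, these steps make up the more downhill half, with saddle points at a median of 14%; the other half at 16%: 2 points apart, the more downhill half the less far along, but step by step the tie is weak (a correlation of +0.44 between reaction energy and progress; under +0.50): in this class the two halves do not part clearly; this step is of the less downhill half. Three classes computed alike, in the order of their median reaction energies, each with that median and with the median of how far the bonds have come at its saddle points: this step's class, 149 steps: -107.9 kcal/mol, 15%; a four-electron ring opening of a 2H-oxete, 209 steps: -27.6 kcal/mol, 48%; a cheletropic loss of sulfur dioxide from a 3-sulfolene to a diene, 408 steps: +1.1 kcal/mol, 54%. On a next step of this step's class allow for 2 points to either side of the class's median: eight of ten or more of its steps lie within that. At the more reliable ωB97M-V/def2-TZVP the median reaction energy for the cheletropic loss of sulfur dioxide from a 3-sulfolene to a diene would be about +14 kcal/mol in place of +1.1 kcal/mol.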